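Take the bonds that have to be made in `O=c1o[cH:7][cH:5][c:1](C(F)(F)F)[cH:9]1.CO[C:4]#[CH:3]>>CO[C:4]1=[CH:3][C@@H:9]2C(=O)O[C@H:7]1[CH:5]=[C:1]2C(F)(F)F`: C9-C3 forms and C7-C4 forms. Nothing breaks outright as drawn. C1-C5 rises to a double bond, C5-C7 and C9-C1 each drop to a single bond, and C3-C4 goes from a triple to a double bond.

Now one group is exchanged. The partner `[CH:3]#[C:4]OC` carries a methoxy group on C4, and its counterpart `[CH:3]#[C:4]C(F)(F)F` carries a trifluoromethyl group on that same atom. The ring partner `O=c1cc(C(F)(F)F)cco1` stays the same in both members. C4 is an atom that gains a bond, and its neighbour C3 gains the other one. What has to be known? Does the barrier move at all when that group is exchanged? If it does, does the bond at C4 respond, or the bond at C3? And where does each reaction end?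

For the barrier question the ground has to be fixed: energies are given in electronic energy at ωB97M-V/def2-TZVP//B3LYP-D3(BJ)/def2-SVP in the gas phase, unless something else is named, and a barrier is counted from the separated molecules. Across the pair, from the trifluoromethyl member to the methoxy member the barrier in electronic energy above the separated molecules at ωB97M-V/def2-TZVP//B3LYP-D3(BJ)/def2-SVP in the gas phase goes up by 1.8 kcal/mol, from 18.6 kcal/mol to 20.4 kcal/mol. A sceptic wants a second figure beside that one: the barrier in electronic energy above the separated molecules at B3LYP-D3(BJ)/def2-SVP in the gas phase for the methoxy member, 16.6 kcal/mol, is higher than that for the trifluoromethyl member, 14.2 kcal/mol.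

Next, the transition states, one bond at a time. The group sits on C4, and the bond to ask about is C7-C4. How long is it in each member? In the calculation, C7-C4 at the transition state of the methoxy member, 2.21 Å, is shorter than that bond at the transition state of the trifluoromethyl member, 2.25 Å. Then the bond at the other end of the partner: what does C9-C3 do? The optimised structures have it this way: C9-C3 at the transition state of the methoxy member, 2.31 Å, is longer than that bond at the transition state of the trifluoromethyl member, 2.25 Å. Set side by side inside each structure, C9-C3 at the transition state of the trifluoromethyl member, 2.25 Å, and C7-C4, 2.25 Å, are about the same, while C9-C3 at the transition state of the methoxy member, 2.31 Å, is longer than C7-C4, 2.21 Å.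

Lengths are one measure, and progress in bond order is another, with a convention of its own: bond orders are Wiberg bond orders in the IAO basis, at B3LYP-D3(BJ)/def2-SVP. How far has each bond come in each member? C9-C3 and C7-C4 are about equally far along at the transition state of the trifluoromethyl member, and C7-C4 and C9-C3 are about equally far along at the transition state of the methoxy member. Compared across the pair, the two members are about the same in the share of its change in bond order that C9-C3 has made and the share of its change in bond order that C7-C4 has made, all at the transition state. As for the place of the saddle point on the path, the transition state is early in both members.

Where does each reaction end? In the calculation, the reaction energy in electronic energy between the separate, relaxed molecules of the two sides at ωB97M-V/def2-TZVP//B3LYP-D3(BJ)/def2-SVP in the gas phase for the trifluoromethyl member, -47.1 kcal/mol, is higher than that for the methoxy member, -51.7 kcal/mol.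

Does the C9-C3 distance go along with the barrier here?

In this pair the lower barrier in electronic energy above the separated molecules at ωB97M-V/def2-TZVP//B3LYP-D3(BJ)/def2-SVP in the gas phase goes with the shorter C9-C3 distance at the transition state.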